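Which groups sit on the reacting atoms? The reactant `CC(C)C1([S@](C)=O)CCCC1` is a cyclopentane with a methylsulfinyl group and an isopropyl group on one and the same ring carbon. With labels on the reacting atoms, the step is drawn as `C[CH:5](C)[C:2]1([S@:9](C)=[O:1])CCCC1>>C[C:5](C)=[C:2]1CCCC1.C[S:9][OH:1]`. The step drawn here, read from left to right, is a sulfoxide syn elimination.

What stands at each labelled atom? C2 is that ring carbon: it is bonded to S9, to C5 and to two methylene carbons of the ring. C5 is the isopropyl carbon that bears H5 and two methyl groups. S9 carries O1 and a methyl group, and its configuration is drawn as defined.

Which bonds change? C2-S9 breaks, and S9 leaves with O1 and its methyl group. H5-C5 breaks, H5 passes to O1, and H5-O1 forms. C5-C2 rises to a double bond, and S9-O1 drops to a single bond.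

What comes out? The products are the alkene `C[C:5](C)=[C:2]1CCCC1` and the sulfenic acid `C[S:9][OH:1]`, in which S9 carries a methyl group and O1, and O1 carries the former H5.

Every barrier here is an electronic energy at B3LYP-D3(BJ)/def2-SVP; no structure was relaxed in a solvent model: each such model acts on the gas-phase geometries as they are; the zero of every barrier is the reactant at its lowest located minimum. The barrier of this step is 22.8 kcal/mol in the gas phase, 23.6 kcal/mol in a conductor-like polarizable continuum model of toluene: a change of +0.8 kcal/mol.

In the class as counted, 127 steps, the median of the shifts is +1.1 kcal/mol, and +0.4 kcal/mol to +1.6 kcal/mol is the span of eight in ten; this step, itself not counted, lies within that span.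

If a further step of this class is in question, add 1.1 kcal/mol to the value in the gas phase, and the result estimates that step's barrier in the conductor-like model of toluene; the margin on that is 0.7 kcal/mol (so far does the span reach from its median); that margin is on the change of medium alone; the margin of this class is larger than half of its median shift (0.7 kcal/mol against 1.1 kcal/mol): in eight of ten counted steps the barrier shifts the same way, by +0.4 kcal/mol at one end and +1.6 kcal/mol at the other, so the class gives the direction and not the size. On the present step 22.8 kcal/mol plus 1.1 kcal/mol comes out at 23.9 kcal/mol; in the conductor-like model of toluene the calculation finds 23.6 kcal/mol; the two lie 0.3 kcal/mol apart, inside the margin; with nothing added the gap would be 0.8 kcal/mol. With the geometries unchanged, a better level, ωB97M-V/def2-TZVP, gives this step a gas-phase barrier of 35.8 kcal/mol.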